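`C[C:6]#[N+:2][O-:4].COC(=O)[C:7]1=[CH:8]C(=O)C=CC1=O`

Five atoms make up the ring in which the bonds change: C6, N2, O4, C7 and C8. The reaction as drawn is `C[C:6]#[N+:2][O-:4].COC(=O)[C:7]1=[CH:8]C(=O)C=CC1=O>>COC(=O)[C@:7]12C(=O)C=CC(=O)[C@H:8]1[C:6](C)=[N:2][O:4]2`. The step drawn here, read from left to right, is a 1,3-dipolar cycloaddition of a nitrile oxide to an alkene.

Read the left side with care. C6 carries a methyl group and is triply bonded to N2, which bears the positive formal charge; O4, bonded to N2, bears the negative one. The other partner is a six-membered ring with two ring carbonyl groups and a double bond, C8-C7. C7 bears the ester group and C8 bears a hydrogen. Each of these two carbons is bonded to a ring carbonyl carbon.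

Two bonds form, C6-C8 and O4-C7, and C8-C7 drops to a single bond. On the right, C7 and C8 are shared by the six-membered ring and a new five-membered ring, in which C6 is double-bonded to N2 and N2 is bonded to O4.

The drawing shows the two ends of the path. What lies between them has to be tested point by point. To begin with the terms of the test, the level is B3LYP-D3(BJ)/def2-SVP in the gas phase and the energies are given in electronic energy, unless something else is named; a barrier is counted from the complex of the two partners. Also, the bond orders are of Wiberg's kind, in the IAO basis. The path has a single stage.

Take C6 and C8, and O4 and C7. How far apart do they stand at a point on the climb? 25% into the stretch of the path in which the bonds change, the electronic energy at B3LYP-D3(BJ)/def2-SVP in the gas phase stands at 10.1 kcal/mol above the complex of the two partners; C6-C8 is 2.20 Å long (bond order 0.24), O4-C7 is 2.37 Å long (0.15).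

Where, then, does the transition state lie? The transition state lies at 34% of the stretch of the path in which the bonds change. And how far have the bond changes come there? Judged by how far the bond changes have come at the transition state, 29% on average (under 40% early, over 60% late), the transition state is early; the per cent of the stretch says where it lies on the way, which is another measure.

How high is that saddle point? The computed climb comes to a barrier of 10.9 kcal/mol in electronic energy above the complex of the two partners at B3LYP-D3(BJ)/def2-SVP in the gas phase. A sceptic asks for a second opinion, and it is a barrier of 13.4 kcal/mol in electronic energy above the complex of the two partners at ωB97M-V/def2-TZVP//B3LYP-D3(BJ)/def2-SVP in the gas phase.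

Which of the two new bonds has come further at the saddle point? At the transition state, O4-C7 is less advanced than C6-C8. Does that single snapshot speak for the whole path: do C6-C8 and O4-C7 change together, or one after the other? Along the path C6-C8 changes before O4-C7. At what place on the path does each bond reach its halfway mark? C6-C8 is half changed at 42% of the stretch of the path in which the bonds change, and O4-C7 is half changed at 63% of that stretch.

One more check, on the same two bonds, C6-C8 and O4-C7, past the saddle point: what lengths and orders do they have there? 75% into the stretch of the path in which the bonds change, the electronic energy at B3LYP-D3(BJ)/def2-SVP in the gas phase stands at 6.3 kcal/mol below the complex of the two partners; C6-C8 is 1.59 Å long (bond order 0.88), O4-C7 is 1.92 Å long (0.58).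

Mark this: the point at 75% of that stretch is not the path's end: its energy stands 19.2 kcal/mol above the minimum at the product end of the path. The calculation gives a reaction energy of -25.5 kcal/mol in electronic energy between the minima at the two ends of the path at B3LYP-D3(BJ)/def2-SVP in the gas phase. For steps of this kind the more reliable ωB97M-V/def2-TZVP puts the reaction energy about 10 kcal/mol lower than B3LYP-D3(BJ)/def2-SVP does, which would make it about -36 kcal/mol for this step.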